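`C[B:7](C)[C@H:2]1[CH:6]=[CH:8][CH:1]=[C:9]1C1CC1>>C[B:7](C)[C@@H:6]1[CH:2]=[C:9](C2CC2)[CH:1]=[CH:8]1`

`C[B:7](C)[C@H:2]1[CH:6]=[CH:8][CH:1]=[C:9]1c1ccc(Br)cc1>>C[B:7](C)[C@@H:6]1[CH:2]=[C:9](c2ccc(Br)cc2)[CH:1]=[CH:8]1`

As drawn, from left to right, either reaction is a [1,5]-sigmatropic shift of a boryl group around a cyclopentadiene ring.

Common to the cyclopropyl member and the 4-bromophenyl member are a five-membered carbon ring with two double bonds and a dimethylboryl group on its one saturated carbon. In each reactant that saturated carbon is C2, which carries boron atom B7 and one hydrogen. The ring runs C2, C6, C8, C1, C9, with C9 bonded back to C2, and the double bonds are C6-C8 and C1-C9. In both reactions the bond B7-C6 forms and the bond B7-C2 breaks, which takes the boron, with its two methyl groups, from C2 to the neighbouring ring carbon C6. Within the ring, C2-C9 rises to a double bond and C8-C1 rises to a double bond. C6-C8 drops to a single bond, and C1-C9 drops to a single bond. The one group that differs stands on C9: a cyclopropyl ring in the cyclopropyl member, a 4-bromophenyl ring in the 4-bromophenyl member, each attached through one of its ring carbons. C9 forms no bond to boron and loses none. It stands directly next to C2, the carbon that loses the boron, and two ring bonds from C6, the carbon that gains it. Each product is a cyclopentadiene with the dimethylboryl group and one hydrogen on C6 and the varied group still on C9.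

Both kinds of energy are computed on one set of geometries, optimised at B3LYP-D3(BJ)/def2-SVP, with the harmonic frequencies from there; both members' barriers are counted from the reactant at its lowest located minimum; which barrier is the lower is said only for gaps over 1.0 kcal/mol; the level B3LYP-D3(BJ)/def2-SVP and the gas phase apply to every barrier here; for the free energies every molecule counts as an ideal gas at 1 atm and 298.15 K.

In electronic energy one finds a barrier of 3.6 kcal/mol for the cyclopropyl member and of 4.8 kcal/mol for the 4-bromophenyl member: the two lie 1.2 kcal/mol apart, and the cyclopropyl member has the lower barrier.

In free energy the calculation gives 4.2 kcal/mol for the cyclopropyl member and 5.7 kcal/mol for the 4-bromophenyl member; the gap is 1.5 kcal/mol, and the lower barrier is the cyclopropyl member's.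

Between electronic energy and free energy the two barriers move by +0.6 kcal/mol (the cyclopropyl member) and +0.9 kcal/mol (the 4-bromophenyl member); taken as the 4-bromophenyl member's barrier less the cyclopropyl member's, the gap is +1.2 kcal/mol in electronic energy and +1.5 kcal/mol in free energy, a move of 0.3 kcal/mol.

For the 71 pairs counted in this class, which 53 reactions make up, a barrier's move has a median size of 0.6 kcal/mol, a gap's move one of 0.3 kcal/mol, and eight of ten gaps move by no more than 0.7 kcal/mol; 45 of the pairs have a gap that is called in electronic energy: in free energy the order is kept in 36 of these, turned round in none and too close to call in 9; this pair is one of those counted.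

Turning to a further pair of the class, the gap in electronic energy carries over to free energy as it is, within 0.7 kcal/mol in eight cases of ten; a barrier by itself moves by 0.6 kcal/mol in the median, at least twice as far as a gap (0.3 kcal/mol); how true the harmonic treatment is lies outside these numbers.

This pair's own move of the gap, 0.3 kcal/mol, lies within the 0.7 kcal/mol that covers eight cases of ten; and the order stands: the lower barrier is the cyclopropyl member's in electronic energy and in free energy.

How often such an estimate holds was counted on some computed cases of the class; for further cases it may hold less often.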